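The two partners are `C/C=N/N` and `CC(C)=C(C)O`, and the labelled reaction reads `C/[CH:5]=[N:2]/[NH2:9].C[C:1](O)=[C:7](C)C>>[H]/[N:9]=[N:2]/[CH:5](C)[C:1](C)(O)[CH:7](C)C`. In the hydrazone, C5 carries a methyl group and a hydrogen and is doubly bonded to N2. N2 is singly bonded to N9, the terminal amino nitrogen, which bears H9. In the enol, C1 carries a methyl group and the hydroxyl group, and its doubly bonded neighbour C7 carries two methyl groups. The product `[H]/[N:9]=[N:2]/[CH:5](C)[C:1](C)(O)[CH:7](C)C` shows what must happen. The bond C7-H9 forms, the bond C1-C5 forms, and the bond N9-H9 breaks. As drawn, N9-N2 rises to a double bond, C5-N2 drops to a single bond, and C1-C7 drops to a single bond. The reacting atoms N9, H9, C7, C1, C5 and N2 form a ring of six atoms at the transition state.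

What would one expect from these structures alone? The forecaster reasoned that the hydroxyl group on C1 pushes electron density onto C7, so that C7 should be ready to take up H9. It reasoned that positive character would then develop at C1, and that C5 would subsequently close the carbon-carbon bond. The hydrogen was therefore expected to move ahead of the carbons, with the stretching of N9-H9 expected to set in before C7-H9 forms. The forecaster pictured a single transition state whose path would nonetheless run in two stages, hydrogen delivery and then ring closure. For the height of the barrier, the forecaster argued from what neutral partners in hydrogen transfers of this type would usually demand, and it thought that the full substitution at C1 and C7 would keep the value from lying lower. The transition state was expected near the middle of the path.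

Two conventions are needed to follow the path. For energies, unless something else is named, an energy here is an electronic energy at B3LYP-D3(BJ)/def2-SVP in the gas phase, and a barrier is counted from the complex of the two partners. For the bonds, by bond order is meant the Wiberg bond order in the IAO basis, by charge the IAO charge.

The place to look at on the way from the reactant end is the hydrogen between its two heavy atoms, with the carbon-carbon distance beside it: at 36% of the stretch of the path in which the bonds change the electronic energy at B3LYP-D3(BJ)/def2-SVP in the gas phase is 38.7 kcal/mol above the complex of the two partners, with C7-H9 at 1.32 Å (bond order 0.47), C1-C5 at 2.25 Å (0.34), N9-H9 at 1.33 Å (0.44). This point is the top of the profile, and the calculation gives a barrier of 38.7 kcal/mol in electronic energy above the complex of the two partners at B3LYP-D3(BJ)/def2-SVP in the gas phase. On the same geometry the second method yields a barrier of 41.0 kcal/mol in electronic energy above the complex of the two partners at ωB97M-V/def2-TZVP//B3LYP-D3(BJ)/def2-SVP in the gas phase. On the height, the blind forecast of 27.0 kcal/mol for the barrier in electronic energy above the complex of the two partners at B3LYP-D3(BJ)/def2-SVP in the gas phase lies 11.7 kcal/mol under the calculated value. The blind forecast that the transition state would be central holds: judged by how far the bond changes have come, the transition state is central.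

What remains to be watched beyond the top is the contact between C1 and C5 and the distance from H9 to the nitrogen: at 75% of the stretch of the path in which the bonds change the electronic energy at B3LYP-D3(BJ)/def2-SVP in the gas phase is 19.5 kcal/mol above the complex of the two partners, with C7-H9 at 1.10 Å (bond order 0.83), C1-C5 at 1.79 Å (0.80), N9-H9 at 1.75 Å (0.10).

How do the changes of the bonds relate to one another? As to the sequence of the two bonds to hydrogen, the blind forecast that N9-H9 would change before C7-H9 along the path stays open: the calculation does not settle it. Concerning the form of the path as a whole, the forecast that the path would run in two stages does not hold: the path has a single stage.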